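The question is how high the barrier of this step stands and what its number depends on. The reaction is `c1ccc([C:3]#[N+:9][S-:2])cc1.CS/[CH:1]=[CH:8]/C>>CS[C@@H:1]1[C:3](c2ccccc2)=[N:9][S:2][C@H:8]1C`. C3 carries a phenyl group and a triple bond to N9, and N9 carries S2, with a formal positive charge on N9 and a formal negative charge on S2. In the other molecule C1 carries a methylthio group, C8 carries a methyl group, and a trans double bond joins C1 and C8. The step drawn here, read from left to right, is a 1,3-dipolar cycloaddition of a nitrile sulfide to an alkene. Two bonds form, C3-C1 and S2-C8. C1-C8 drops to a single bond and C3-N9 drops to a double bond. The product carries a five-membered ring.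

From the structures one would expect the step to run downhill. The forecaster reasoned that the high-energy dipole would trade a carbon-nitrogen triple bond for a double bond and gain two single bonds. The phenyl group should add stabilization through conjugation with the new carbon-nitrogen double bond. The methyl and methylthio groups on the new ring should temper the gain. For the barrier, the forecaster argued that the sulfur lone pair would raise the highest occupied orbital of the alkene. The nitrile sulfide was thought to have a low-lying empty orbital, so the interaction should be favourable, though the forecaster mistakenly put that orbital's large coefficient on sulfur rather than on the carbon end, C3. The forecaster judged that the drawn orientation would not be the one that the orbital coefficients would favour most, and that the two alkene substituents would cost energy at both forming bonds. Both costs should push the barrier up from what the orbital match alone would allow.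

For the numbers that follow, unless something else is named, an energy here is an electronic energy at ωB97M-V/def2-TZVP on geometries from B3LYP-D3(BJ)/def2-SVP in the gas phase and a barrier is counted from the separated molecules. The calculation finds a barrier that comes to 10.5 kcal/mol above the separated molecules, in electronic energy at ωB97M-V/def2-TZVP//B3LYP-D3(BJ)/def2-SVP in the gas phase. The blind forecast of 12.0 kcal/mol for the barrier in electronic energy above the separated molecules at ωB97M-V/def2-TZVP//B3LYP-D3(BJ)/def2-SVP in the gas phase lies 1.5 kcal/mol over the calculated value and counts as a hit.

The count can also start from the complex that the two partners form. The same saddle point then carries a barrier that comes to 18.7 kcal/mol above the complex of the two partners, in electronic energy at ωB97M-V/def2-TZVP//B3LYP-D3(BJ)/def2-SVP in the gas phase. How far apart do the two zeros lie? Counted from the complex of the two partners the barrier in electronic energy at B3LYP-D3(BJ)/def2-SVP in the gas phase is 10.6 kcal/mol higher than counted from the separated molecules. The depth of the complex is no sharp number here: in a double-zeta basis close partners borrow each other's basis functions, and that lowers both the complex and the transition state by a few kcal/mol against the separated molecules.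

The level of theory is the next thing to vary. One set of structures, the saddle point and the minima on both sides as optimised at B3LYP-D3(BJ)/def2-SVP, gives a barrier in electronic energy above the separated molecules in the gas phase of 5.2 kcal/mol at B3LYP-D3(BJ)/def2-SVP, 12.8 kcal/mol at M06-2X/def2-TZVP, 9.8 kcal/mol at ωB97X-D/def2-SVP, 13.7 kcal/mol at ωB97X-D/def2-TZVP and 10.5 kcal/mol at ωB97M-V/def2-TZVP. As shifts, going from B3LYP-D3(BJ)/def2-SVP to ωB97X-D/def2-SVP//B3LYP-D3(BJ)/def2-SVP, in electronic energy in the gas phase, raises the barrier, counted from the separated molecules, by 4.6 kcal/mol, and going from B3LYP-D3(BJ)/def2-SVP to ωB97X-D/def2-TZVP//B3LYP-D3(BJ)/def2-SVP, in electronic energy in the gas phase, raises the barrier, counted from the separated molecules, by 8.5 kcal/mol. Likewise, going from B3LYP-D3(BJ)/def2-SVP to M06-2X/def2-TZVP//B3LYP-D3(BJ)/def2-SVP, in electronic energy in the gas phase, raises the barrier, counted from the separated molecules, by 7.6 kcal/mol.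

The continuum media come last. The barrier, counted from the separated molecules, rises by 3.6 kcal/mol on the way from the gas phase into a conductor-like polarizable continuum model of acetonitrile, at B3LYP-D3(BJ)/def2-SVP, in electronic energy; the barrier, counted from the separated molecules, rises by 4.3 kcal/mol on the way from the gas phase into the SMD (solvation model based on density) continuum model of acetonitrile, at B3LYP-D3(BJ)/def2-SVP, in electronic energy. The barrier, counted from the separated molecules, rises by 1.9 kcal/mol on the way from the gas phase into a conductor-like polarizable continuum model of toluene, at B3LYP-D3(BJ)/def2-SVP, in electronic energy; the barrier, counted from the separated molecules, rises by 3.2 kcal/mol on the way from the gas phase into the SMD (solvation model based on density) continuum model of toluene, at B3LYP-D3(BJ)/def2-SVP, in electronic energy.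

That leaves the place where the step leads. The step has a reaction energy that comes to -34.0 kcal/mol between the minima at the two ends of the path, in electronic energy at B3LYP-D3(BJ)/def2-SVP in the gas phase. It also shows a reaction energy that comes to -42.8 kcal/mol between the minima at the two ends of the path, in electronic energy at ωB97M-V/def2-TZVP//B3LYP-D3(BJ)/def2-SVP in the gas phase. The calculation adds a reaction energy that comes to -51.0 kcal/mol between the separate, relaxed molecules of the two sides, in electronic energy at ωB97M-V/def2-TZVP//B3LYP-D3(BJ)/def2-SVP in the gas phase. On the reaction energy, the blind forecast of -48.0 kcal/mol for the reaction energy in electronic energy between the separate, relaxed molecules of the two sides at ωB97M-V/def2-TZVP//B3LYP-D3(BJ)/def2-SVP in the gas phase lies 3.0 kcal/mol over the calculated value.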